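In the diene `Br[C:4]([CH:6]=[CH2:2])=[CH2:1]` a bromine sits on C4, the inner carbon next to the methylene end C1, and C6 links C4 to the methylene end C2. In the other partner `O=C/[CH:3]=[CH:7]/c1ccco1` a formyl group sits on C3 and a furyl group on C7, the two ends of the double bond C3-C7. The whole reaction is `Br[C:4]([CH:6]=[CH2:2])=[CH2:1].O=C/[CH:3]=[CH:7]/c1ccco1>>O=C[C@H:3]1[CH2:2][CH:6]=[C:4](Br)[CH2:1][C@@H:7]1c1ccco1`. C2-C3 and C1-C7 are the new bonds, so a ring of six carbon atoms closes. C3-C7, C2-C6 and C4-C1 drop to single bonds, and C6-C4 rises to a double bond. The step drawn here, read from left to right, is a Diels-Alder reaction. The transition state on this path is exo, its reacting atoms form a ring of six atoms, and the carbonyl group on C3 is s-cis.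

The forecaster reasoned that the furyl group and the bromine would both damp reactivity. It expected a barrier slightly above that of a plain diene with an unsubstituted partner. For the reaction energy, two pi bonds should become two sigma bonds, and that change should lie strongly downhill. The forecaster judged that the product would lose the conjugation linking the furan ring, the alkene and the carbonyl group. It expected no great stabilization from the bromovinyl unit. It concluded that the reaction should release a little less energy than for unsubstituted partners.

Now the height of the climb. Unless something else is named, an energy here is an electronic energy at ωB97M-V/def2-TZVP on geometries from B3LYP-D3(BJ)/def2-SVP in the gas phase and a barrier is counted from the separated molecules. The calculation arrives at an 18.3 kcal/mol barrier above the separated molecules, in electronic energy at ωB97M-V/def2-TZVP//B3LYP-D3(BJ)/def2-SVP in the gas phase. The blind forecast of 21.0 kcal/mol for the barrier in electronic energy above the separated molecules at ωB97M-V/def2-TZVP//B3LYP-D3(BJ)/def2-SVP in the gas phase came out 2.7 kcal/mol too high.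

A second starting point is the complex that the two partners form, the minimum at the reactant end of the path. Counted from there, the path has a 20.5 kcal/mol barrier above the complex of the two partners, in electronic energy at ωB97M-V/def2-TZVP//B3LYP-D3(BJ)/def2-SVP in the gas phase. The level of the geometries has its own count of the distance between these two zeros. Counted from the complex of the two partners the barrier in electronic energy at B3LYP-D3(BJ)/def2-SVP in the gas phase is 4.5 kcal/mol higher than counted from the separated molecules. One caution: in a basis of this size each partner borrows the other's basis functions once the two are close, which lowers the complex and the transition state by a few kcal/mol against the separated molecules (basis-set superposition).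

The next question is what the choice of level does to the same structures. Keeping the structures of the saddle point and of the minima on both sides as B3LYP-D3(BJ)/def2-SVP gave them, the barrier in electronic energy above the separated molecules in the gas phase is 12.2 kcal/mol at B3LYP-D3(BJ)/def2-SVP, 11.9 kcal/mol at B3LYP-D3(BJ)/6-31G(d), 18.1 kcal/mol at M06-2X/def2-TZVP and 18.3 kcal/mol at ωB97M-V/def2-TZVP. Against the level of the geometries, one comparison comes first. From B3LYP-D3(BJ)/def2-SVP to B3LYP-D3(BJ)/6-31G(d)//B3LYP-D3(BJ)/def2-SVP the barrier, counted from the separated molecules, moves by 0.3 kcal/mol: the two values count as about the same; both barriers are in electronic energy in the gas phase. The second comparison concerns the other functional. From B3LYP-D3(BJ)/def2-SVP to M06-2X/def2-TZVP//B3LYP-D3(BJ)/def2-SVP the barrier, counted from the separated molecules, rises by 5.9 kcal/mol; both barriers are in electronic energy in the gas phase.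

Last come the continuum media, one solvent at a time. The barrier, counted from the separated molecules, rises by 1.9 kcal/mol on the way from the gas phase into a conductor-like polarizable continuum model of acetonitrile, at B3LYP-D3(BJ)/def2-SVP, in electronic energy. The second model of that solvent comes next. The barrier, counted from the separated molecules, rises by 1.6 kcal/mol on the way from the gas phase into the SMD (solvation model based on density) continuum model of acetonitrile, at B3LYP-D3(BJ)/def2-SVP, in electronic energy. The other solvent also has two models. The barrier, counted from the separated molecules, moves by 0.9 kcal/mol on the way from the gas phase into a conductor-like polarizable continuum model of toluene, at B3LYP-D3(BJ)/def2-SVP, in electronic energy: the two values count as about the same. The remaining model closes the series. The barrier, counted from the separated molecules, rises by 1.3 kcal/mol on the way from the gas phase into the SMD (solvation model based on density) continuum model of toluene, at B3LYP-D3(BJ)/def2-SVP, in electronic energy.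

The path ends at the product. The geometry calculation has a -28.1 kcal/mol reaction energy between the minima at the two ends of the path, in electronic energy at B3LYP-D3(BJ)/def2-SVP in the gas phase. The path also has a -34.3 kcal/mol reaction energy between the minima at the two ends of the path, in electronic energy at ωB97M-V/def2-TZVP//B3LYP-D3(BJ)/def2-SVP in the gas phase. The step has a -42.2 kcal/mol reaction energy between the separate, relaxed molecules of the two sides, in electronic energy at ωB97M-V/def2-TZVP//B3LYP-D3(BJ)/def2-SVP in the gas phase. The blind forecast of -32.0 kcal/mol for the reaction energy in electronic energy between the separate, relaxed molecules of the two sides at ωB97M-V/def2-TZVP//B3LYP-D3(BJ)/def2-SVP in the gas phase came out 10.2 kcal/mol too high.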